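`O=[c:8]1[o:6][c:1](-c2ccc(-c3ccc(F)cc3)s2)[n:4][s:7]1`

What has to happen to C1-O6, S7-C8, C1-N4 and C8-O6 in `O=[c:8]1[o:6][c:1](-c2ccc(-c3ccc(F)cc3)s2)[n:4][s:7]1>>O=[C:8]=[O:6].Fc1ccc(-c2ccc([C:1]#[N+:4][S-:7])s2)cc1`? As drawn, from left to right, this step is a loss of carbon dioxide from a 1,3,4-oxathiazol-2-one to a nitrile sulfide. C1-O6 and S7-C8 are the two bonds that break, and no bond forms between atoms that are apart in the reactant. C1-N4, drawn double in the reactant, and C8-O6, drawn single, stay in place and each gains a drawn bond. The reactant is a five-membered ring of C8, O6, C1, N4 and S7. Cutting the two breaking bonds divides this ring into a two-atom fragment, C8 and O6, and a three-atom fragment, C1, N4 and S7. C8 is a carbonyl carbon: it carries an exocyclic oxygen with no label and is bonded to O6 and S7 in the ring. O6 stands between C8 and C1. C1 carries no hydrogen; its substituent is a thiophene ring, attached through a carbon next to the thiophene sulfur. The other carbon next to that sulfur bears a phenyl ring, and this phenyl ring has a fluorine para to its bond to the thiophene. N4 stands between C1 and S7 and bears no substituent. The thiophene and phenyl rings take no part in the bond changes. What is new in the products: C8 bears two double bonds to oxygen, O6 being one of the two oxygens, in carbon dioxide. In the open chain of the nitrile sulfide, C1 bears the thiophene and a triple bond to N4, N4 bears a formal positive charge, and S7, now terminal, bears a formal negative charge. Electronic energies in the gas phase, barriers from the reactant at its lowest located minimum; both levels on geometries from B3LYP-D3(BJ)/def2-SVP. Between B3LYP-D3(BJ)/def2-SVP and B3LYP-D3(BJ)/def2-TZVP this step's barrier moves by -0.4 kcal/mol: from 33.8 kcal/mol to 33.4 kcal/mol. Eight of ten of the 97 steps of its class computed alike show a move between -0.8 kcal/mol and -0.3 kcal/mol, with a median of -0.6 kcal/mol: this step lies inside that span. A next step of this class computed alike: its barrier at B3LYP-D3(BJ)/def2-SVP plus the class's median, give or take 0.3 kcal/mol, is what to expect at B3LYP-D3(BJ)/def2-TZVP: it held in eight of ten or more of these steps. For this step the sum is 33.2 kcal/mol and the barrier at B3LYP-D3(BJ)/def2-TZVP 33.4 kcal/mol: 0.2 kcal/mol apart, within the allowance. With the geometries unchanged, a better level, ωB97M-V/def2-TZVP, gives this step a barrier of 42.1 kcal/mol.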